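On seeing `[BH3-:4][NH3+:3].CC(C)CC[C:9](C)=[O:1]>>[BH2:4][NH2:3].CC(C)CC[C@@H:9](C)[OH:1]`, the first thought goes to the hydrogens at the two ends of the boron-nitrogen unit. As drawn, from left to right, this step is a transfer of two hydrogens from an amine borane to a carbonyl group. To be exact, partner A is `[BH3-:4][NH3+:3]`, which bears H4, N3, B4 and H3, and partner B is `C[C:9](=[O:1])CCC(C)C`, which bears O1 and C9.

The drawing of partner A is plain. Boron carries three hydrogens and nitrogen carries three, the two atoms are joined by a single bond, and the formal charges are negative on boron and positive on nitrogen. Only one hydrogen from each end is used: H4 from B4 and H3 from N3. In partner B, C9 bears O1 through a double bond, and it also bears a methyl group and a branched chain. The bonds B4-H4 and H3-N3 break, while H4-C9 and H3-O1 form. In the alcohol, C9 carries four different groups and is drawn with one configuration. Boron and nitrogen remain joined in the other product.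

The forecaster reasoned that the hydride on boron would go to C9 while the proton on nitrogen would go to O1. It thought that O1 would be only modestly basic, and it expected the proton move to lag behind the hydride move. At the transition state, B4-H4 should be substantially stretched. H3-N3 should be only slightly lengthened, with H3 still close to N3. The forecaster concluded that a hydride move in mid-course and an early proton move would make the transition state central.

For the height of the barrier, the forecaster argued that the step would have to pay for partial cleavage of the boron-hydrogen bond. It also expected costs from charge separation in the cyclic array and, mistakenly, from the loss of the dative stabilization; the boron-nitrogen bond is in fact kept, and gains π donation from nitrogen in the product. The forecaster reasoned that the two alkyl groups would make C9 somewhat less electrophilic than a formyl carbon, and that the remote branching would do little to the barrier.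

Now to the calculation. The optimised transition state has a single imaginary frequency of 949i cm-1, and the path runs in one stage. Within that mode, of the stretching of the four forming and breaking bonds in the imaginary mode, H3-O1 makes up 31%, and of the stretching of the four forming and breaking bonds in the imaginary mode, H3-N3 makes up 25%.

Start with H3. It sits on nitrogen with an H3-N3 distance of 1.03 Å at the reactant end of the path, and the saddle point has an H3-N3 distance of 1.18 Å at the transition state. The forecast of 1.16 Å for H3-N3 came out 0.02 Å too short, which counts as a hit. The boron end has a B4-H4 distance of 1.22 Å at the reactant end of the path, and the saddle point has a B4-H4 distance of 1.36 Å at the transition state. The forecast of 1.42 Å for B4-H4 came out 0.06 Å too long, which counts as a hit. On the receiving atoms, the calculation puts an H3-O1 distance of 1.30 Å and an H4-C9 distance of 1.40 Å. The alcohol carries an H3-O1 distance of 0.97 Å at the product end of the path and an H4-C9 distance of 1.11 Å.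

How far have the bonds come by this point? For the answer, the bond orders are of Wiberg's kind, in the IAO basis and the charges are IAO charges, at B3LYP-D3(BJ)/def2-SVP. Looking at H3, H3-N3 has made 35% of its change in bond order at the transition state, and H3-O1 has made 36% of its change in bond order. H3-O1 and H3-N3 are about equally far along at the transition state. Looking at H4, B4-H4 has made 46% of its change in bond order at the transition state, and H4-C9 has made 44% of its change in bond order. B4-H4 and H4-C9 are about equally far along at the transition state. The four forming and breaking bonds have made 40% of their change in bond order on average at the transition state. The blind forecast that the transition state would be central holds: the transition state is central.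

The bonds between the heavy atoms show a bond order of 1.33 for C9-O1 at the transition state and a bond order of 0.93 for B4-N3. Between the two molecules, partner A has given up 0.22 e of charge at the transition state, and partner B has taken up 0.22 e of charge at the transition state.

Now the energy. Barriers are counted from the separated molecules; unless something else is named they are given in electronic energy, in the gas phase, at ωB97X-D/def2-TZVP//B3LYP-D3(BJ)/def2-SVP. Getting both partners into their transition-state shapes has a price: the electronic distortion energy of partner A at B3LYP-D3(BJ)/def2-SVP in the gas phase, 23.5 kcal/mol, is larger than that of partner B, 16.4 kcal/mol. Against that stands an electronic interaction energy of -39.4 kcal/mol between the two distorted partners at the transition state at B3LYP-D3(BJ)/def2-SVP in the gas phase. On the frontier orbitals, the gap from the HOMO of partner A to the LUMO of partner B at B3LYP-D3(BJ)/def2-SVP, 7.0 eV, and the gap from the HOMO of partner B to the LUMO of partner A at B3LYP-D3(BJ)/def2-SVP, 6.9 eV, are about the same. Between start and finish, the calculation has a -18.8 kcal/mol reaction energy in electronic energy between the separate, relaxed molecules of the two sides at ωB97X-D/def2-TZVP//B3LYP-D3(BJ)/def2-SVP in the gas phase. The climb itself comes out as a barrier of 5.5 kcal/mol in electronic energy above the separated molecules at ωB97X-D/def2-TZVP//B3LYP-D3(BJ)/def2-SVP in the gas phase. The blind forecast of 27.0 kcal/mol for the barrier in electronic energy above the separated molecules at ωB97X-D/def2-TZVP//B3LYP-D3(BJ)/def2-SVP in the gas phase came out 21.5 kcal/mol too high.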